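`O=[c:6]1[o:4][n:7][c:3](-[c:9]2ccco2)[o:5]1>>O=[C:6]=[O:4].c1co[c:9]([N:7]=[C:3]=[O:5])c1`

`COc1cc[c:9](-[c:3]2[n:7][o:4][c:6](=O)[o:5]2)cc1>>COc1cc[c:9]([N:7]=[C:3]=[O:5])cc1.O=[C:6]=[O:4]`

Read from left to right, both reactions drawn here are of one class: each is a loss of carbon dioxide from a dioxazolone to an isocyanate (the Lossen type).

Both reactions start from the same five-membered ring, made of C3, N7, O4, C6 and O5. C6 carries a carbonyl oxygen outside the ring, and C3 is doubly bonded to N7. The bond changes are the same in both reactions: N7-O4, C6-O5 and C9-C3 break, and the new bond C9-N7 forms. C3-O5 rises to a double bond, and so does O4-C6.

The one group that is changed sits on C3 and is joined to it through its ring carbon C9. In the 2-furyl member it is a furan ring, with C9 next to the furan oxygen. In the 4-methoxyphenyl member it is a benzene ring, with a methoxy group on the ring carbon opposite C9, away from the reacting atoms. C9 itself is a reacting atom in each member: it parts from C3 and bonds to N7.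

C6 leaves with O4 and its carbonyl oxygen as carbon dioxide. N7, C3 and O5 remain as the isocyanate chain on C9, giving 2-furyl isocyanate from the 2-furyl member and 4-methoxyphenyl isocyanate from the 4-methoxyphenyl member.

Both media are asked on one set of geometries, optimised in the gas phase; the kind of energy and the level stay the same throughout: electronic energy, at B3LYP-D3(BJ)/def2-SVP; both members' barriers are counted from the reactant at its lowest located minimum; at 1.0 kcal/mol or less a gap counts as too close to call.

The barriers in the gas phase are 40.3 kcal/mol for the 2-furyl member and 41.5 kcal/mol for the 4-methoxyphenyl member; the 2-furyl member's is the lower by 1.2 kcal/mol.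

In a conductor-like polarizable continuum model of acetonitrile, the 2-furyl member has a barrier of 39.9 kcal/mol and the 4-methoxyphenyl member one of 39.6 kcal/mol: the two lie 0.3 kcal/mol apart, too close to call.

From the gas phase to the conductor-like model of acetonitrile the 2-furyl member's barrier moves by -0.4 kcal/mol and the 4-methoxyphenyl member's by -1.9 kcal/mol: the gap (the 4-methoxyphenyl member's barrier less the 2-furyl member's) goes from +1.2 kcal/mol to -0.3 kcal/mol and so moves by 1.5 kcal/mol.

Over 269 counted pairs, made of 190 reactions of this class, 0.7 kcal/mol is the median size of a barrier's move and 0.4 kcal/mol that of a gap's; eight of ten gaps move by 0.9 kcal/mol or less; of the 63 pairs whose gap is called in the gas phase, the order is kept in the conductor-like model of acetonitrile by 51, turned round by none and too close to call for 12; this pair is among those counted.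

For a further pair of this class, the gap in the gas phase stands for the gap in the conductor-like model of acetonitrile, give or take 0.9 kcal/mol in eight cases of ten; a barrier by itself moves by 0.7 kcal/mol in the median, more than a gap (0.4 kcal/mol) but less than twice as far; how true the continuum model is lies outside these numbers.

The gap of this pair moves by 1.5 kcal/mol, which lies beyond the 0.9 kcal/mol of eight in ten; the pair's order, called in the gas phase, comes too close to call in the conductor-like model of acetonitrile.

How often such an estimate holds was counted on some computed cases of the class; for further cases it may hold less often.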